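Two members to begin with: the fluoro member `CC(F)=C=O` and the methyl member `CC(C)=C=O`. Each meets the same ring molecule, `C1=COCC1`. I write out both steps, `C[C:2](F)=[C:4]=O.C1C[CH:8]=[CH:5]O1>>C[C@:2]1(F)[C:4](=O)[C@@H:8]2CCO[C@H:5]12` and `C[C:2](C)=[C:4]=O.C1C[CH:8]=[CH:5]O1>>C[C:2]1(C)[C:4](=O)[C@@H:8]2CCO[C@H:5]12`, and read the labels. C2 is the carbon that bears the group in question. C4 sits between C2 and the oxygen. C5 is the ring carbon that bears the ring oxygen, and C8 is its partner on the double bond.

Now the changes. Two bonds form: C2-C5 and C4-C8. C2-C4 drops to a single bond. C8-C5 drops to a single bond. I check that against the product, `C[C@:2]1(F)[C:4](=O)[C@@H:8]2CCO[C@@H:5]21`. The new ring runs through C2, C4, C8 and C5. C4 keeps its oxygen as a carbonyl group. C5 keeps its ring oxygen. C8 and C5 end as the atoms shared by both rings. Read as a drawn molecule, the product is a four-membered ring fused to a five-membered oxygen ring.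

That much holds for all members. Two others complete the set: the chloro member `C[C:2](Cl)=[C:4]=O` and the methoxy member `CO[C:2](C)=[C:4]=O`. What differs is one group, and it stands directly on C2, a reacting atom. The other group on C2 is a methyl group in all four. C2-C5 has the varied group on its own end. C4-C8 has C2 between it and the varied group. The ring molecule is the same throughout, and C4, C5 and C8 have the same neighbours in every reactant pair.

I sort the members by the atom that the varied group puts on C2. The fluoro and chloro members put a halogen there. The methoxy member puts an oxygen there. The methyl member puts a carbon there.

Four questions, then. How high is the climb to the saddle point for each member? Does the reaction energy go with it? How far have the two new bonds come at the saddle point? How evenly do they change? I take them one at a time.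

Energies come next. Energies are given in electronic energy at ωB97M-V/def2-TZVP//B3LYP-D3(BJ)/def2-SVP in the gas phase, unless something else is named, and a barrier is counted from the separated molecules. Placed on one scale, the four members stand in rising order of the barrier in electronic energy above the separated molecules at ωB97M-V/def2-TZVP//B3LYP-D3(BJ)/def2-SVP in the gas phase: the fluoro member, -0.2 kcal/mol; the methoxy member, 2.5 kcal/mol; the chloro member, 4.5 kcal/mol; the methyl member, 13.3 kcal/mol. The width of that scale is a range of 13.5 kcal/mol between the lowest and the highest value of the barrier in electronic energy above the separated molecules at ωB97M-V/def2-TZVP//B3LYP-D3(BJ)/def2-SVP in the gas phase in the series. Beside it I put a range of 14.2 kcal/mol between the lowest and the highest value of the barrier in electronic energy above the separated molecules at B3LYP-D3(BJ)/def2-SVP in the gas phase in the series.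

Next quantity: the energy of the whole step. Every member ends in the same fused skeleton, with the new ring closed. For that full change the calculation has the members in rising order of the reaction energy in electronic energy between the separate, relaxed molecules of the two sides at ωB97M-V/def2-TZVP//B3LYP-D3(BJ)/def2-SVP in the gas phase: the fluoro member, -41.7 kcal/mol; the methoxy member, -38.5 kcal/mol; the chloro member, -36.7 kcal/mol; the methyl member, -30.4 kcal/mol.

Does the reaction energy go along with the barrier here?

Among the four members, the reaction energy between the separate, relaxed molecules of the two sides rises with the barrier in electronic energy above the separated molecules at ωB97M-V/def2-TZVP//B3LYP-D3(BJ)/def2-SVP in the gas phase.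

Now the saddle point itself, and the two new bonds at it. Bond orders are Wiberg bond orders in the IAO basis, at B3LYP-D3(BJ)/def2-SVP. Where on the path does the saddle point stand? The transition state is early in all four members.

I go through the members one at a time, with the methyl member at the start. The two forming bonds have made 30% of their change in bond order on average at the transition state of the methyl member. Of the two new bonds, C2-C5 stands at 9% of its change in bond order, and at the transition state of the methyl member, C4-C8 is further along than C2-C5.

The fluoro member comes now. The two forming bonds have made 21% of their change in bond order on average at the transition state of the fluoro member, and C2-C5 stands at 5% of its change in bond order. I ask which new bond has come further here. C4-C8 is further along than C2-C5 at the transition state of the fluoro member.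

The chloro member carries the other halogen on C2. The two forming bonds have made 24% of their change in bond order on average at the transition state of the chloro member, and C2-C5 stands at 4% of its change in bond order. In the same structure, at the transition state of the chloro member, C2-C5 is less advanced than C4-C8.

That leaves the methoxy member, with oxygen on C2. The two forming bonds have made 24% of their change in bond order on average at the transition state of the methoxy member, and C2-C5 stands at 6% of its change in bond order. For this member too I ask about the pair of new bonds, and at the transition state of the methoxy member, C4-C8 is further along than C2-C5.

How evenly do the two bonds change? On that question the members stand in rising order of the synchronicity at the transition state: the chloro member, 0.19, and the fluoro member, 0.23, and the methoxy member, 0.23, about the same; the methyl member, 0.29.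

I now follow one bond across all four members, and they stand in rising order of the share of its change in bond order that C4-C8 has made at the transition state: the fluoro member, 37%; the chloro member, 43%, and the methoxy member, 43%, about the same; the methyl member, 52%.

Does the share made by C4-C8 go along with the barrier here?

Among the four members, in every pair that differs in both, the lower barrier in electronic energy above the separated molecules at ωB97M-V/def2-TZVP//B3LYP-D3(BJ)/def2-SVP in the gas phase goes with the smaller share of its change in bond order that C4-C8 has made at the transition state; in one further pair the barrier differs though that share does not.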